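`C[CH:5]([CH3:8])[S@@:2](C)=[N:7]C(=O)C(F)F`

I read the groups first. Sulfur S2 carries a methyl group, the nitrogen N7 and the carbon C5. C5 bears a methyl group of its own, plus C8, and C8 is a second methyl carbon. One of its hydrogens is named H8. N7 sits on an acyl carbon, and that carbonyl carbon bears a difluoromethyl group. So N7 and H8 stand on the same molecule, with S2, C5 and C8 between them.

Now the whole step as drawn: `C[CH:5]([CH3:8])[S@@:2](C)=[N:7]C(=O)C(F)F>>C[CH:5]=[CH2:8].C[S:2][NH:7]C(=O)C(F)F`. I go through the changes. H8-C8 breaks. H8-N7 forms. C5-S2 breaks. C8-C5 rises to a double bond, and S2-N7 drops to a single bond. The carbon part leaves as `C=CC`. S2 keeps its methyl group, N7 keeps its acyl group, and the two end up in `CSNC(=O)C(F)F`.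

As drawn, from left to right, this step is a syn elimination of a sulfilimine over five centres, the nitrogen taking the beta hydrogen, giving an alkene and a sulfenamide.

The calculation locates the saddle point and the minima on both sides at B3LYP-D3(BJ)/def2-SVP. Every other level is a single point on those geometries. How far does the barrier of this one step differ from level to level? And what happens to the reaction energy? I commit to one reference before I touch an energy. The setting, unless another is named: electronic energy, B3LYP-D3(BJ)/def2-SVP, the gas phase, with a barrier measured from the reactant at its lowest located minimum.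

I take the shifts one at a time. I keep the functional and change the basis set. With B3LYP-D3(BJ)/def2-SVP as the reference, B3LYP-D3(BJ)/def2-TZVP//B3LYP-D3(BJ)/def2-SVP gives a barrier, counted from the reactant at its lowest located minimum, that is 5.4 kcal/mol higher, in electronic energy in the gas phase.

Next I go back to the original basis set and change the functional. With B3LYP-D3(BJ)/def2-SVP as the reference, PBE0-D3(BJ)/def2-SVP//B3LYP-D3(BJ)/def2-SVP gives a barrier, counted from the reactant at its lowest located minimum, that is 2.6 kcal/mol higher, in electronic energy in the gas phase.

Now a level that differs in both functional and basis set. With B3LYP-D3(BJ)/def2-SVP as the reference, ωB97M-V/def2-TZVP//B3LYP-D3(BJ)/def2-SVP gives a barrier, counted from the reactant at its lowest located minimum, that is 12.5 kcal/mol higher, in electronic energy in the gas phase.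

One functional remains, and it comes with two basis sets. I take the diffuse one now. With B3LYP-D3(BJ)/def2-SVP as the reference, ωB97X-D/6-311+G(d,p)//B3LYP-D3(BJ)/def2-SVP gives a barrier, counted from the reactant at its lowest located minimum, that is 7.6 kcal/mol higher, in electronic energy in the gas phase.

Then the other basis set, with that same functional. With B3LYP-D3(BJ)/def2-SVP as the reference, ωB97X-D/def2-TZVP//B3LYP-D3(BJ)/def2-SVP gives a barrier, counted from the reactant at its lowest located minimum, that is 10.8 kcal/mol higher, in electronic energy in the gas phase.

That settles the shifts. I want the barriers themselves, in the same order of levels. On the geometries optimised at B3LYP-D3(BJ)/def2-SVP, the saddle point's and those of the minima on both sides, the barrier in electronic energy above the reactant at its lowest located minimum in the gas phase comes to 22.0 kcal/mol at B3LYP-D3(BJ)/def2-SVP, 27.4 kcal/mol at B3LYP-D3(BJ)/def2-TZVP, 24.6 kcal/mol at PBE0-D3(BJ)/def2-SVP, 34.5 kcal/mol at ωB97M-V/def2-TZVP, 29.6 kcal/mol at ωB97X-D/6-311+G(d,p) and 32.8 kcal/mol at ωB97X-D/def2-TZVP.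

Now the two ends of the step, each taken as separate molecules. I start again from the level of the geometry, where the step has a -1.2 kcal/mol reaction energy in electronic energy between the separate, relaxed molecules of the two sides at B3LYP-D3(BJ)/def2-SVP in the gas phase. I keep to the same order. The change of basis set brings a 2.3 kcal/mol reaction energy in electronic energy between the separate, relaxed molecules of the two sides at B3LYP-D3(BJ)/def2-TZVP//B3LYP-D3(BJ)/def2-SVP in the gas phase. The next functional brings a 3.3 kcal/mol reaction energy in electronic energy between the separate, relaxed molecules of the two sides at PBE0-D3(BJ)/def2-SVP//B3LYP-D3(BJ)/def2-SVP in the gas phase. The level that differs in both comes to a 3.7 kcal/mol reaction energy in electronic energy between the separate, relaxed molecules of the two sides at ωB97M-V/def2-TZVP//B3LYP-D3(BJ)/def2-SVP in the gas phase. The last functional has two entries, and I write them down one by one. Its diffuse basis set gives a -0.6 kcal/mol reaction energy in electronic energy between the separate, relaxed molecules of the two sides at ωB97X-D/6-311+G(d,p)//B3LYP-D3(BJ)/def2-SVP in the gas phase. Its other basis set gives a 2.9 kcal/mol reaction energy in electronic energy between the separate, relaxed molecules of the two sides at ωB97X-D/def2-TZVP//B3LYP-D3(BJ)/def2-SVP in the gas phase.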